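Student: Which number is the barrier of this reaction, when I keep meeting several of them?

Tutor: Start with the drawing, `COC(=O)[c:4]1[n:7][n:9][cH:8][n:10][n:6]1.Cl[C:2]#[CH:5]>>COC(=O)[C@:4]12[N:7]=[N:9][C@H:8]([N:10]=[N:6]1)[CH:5]=[C:2]2Cl`. The left-hand molecule has a six-membered ring with four nitrogens in it. The ester group sits on C4 and a hydrogen sits on C8, with two nitrogens between them on either side. The alkyne carries chlorine on C2 and hydrogen on C5. C4-C2 forms and C8-C5 forms, so the carbon with the ester ends up joined to the carbon with the chlorine. C2-C5 is drawn as a triple bond on the left and as a double bond on the right. The step drawn here, read from left to right, is a Diels-Alder reaction of an azine with an alkyne.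

How high is the saddle point on the way to that product? In which kind of energy is its height given, and from which zero?

We need a convention to begin with, and ours is this: the level is ωB97M-V/def2-TZVP//B3LYP-D3(BJ)/def2-SVP in the gas phase, the energies are given in electronic energy and a barrier is counted from the separated molecules, unless something else is named. On that footing the step has a barrier of 18.3 kcal/mol at ωB97M-V/def2-TZVP//B3LYP-D3(BJ)/def2-SVP in the gas phase, in electronic energy, above the separated molecules.

Now walk from one kind of energy to the next, keeping the same saddle point. Zero-point energy comes along at the next stop, with a barrier of 18.9 kcal/mol at ωB97M-V/def2-TZVP//B3LYP-D3(BJ)/def2-SVP in the gas phase, in electronic energy with zero-point energy, above the separated molecules. At the lower level of the geometry, the comparison runs like this: at B3LYP-D3(BJ)/def2-SVP in the gas phase, electronic energy with zero-point energy in place of electronic energy moves the barrier, counted from the separated molecules, by 0.6 kcal/mol: the two values count as about the same.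

The enthalpy of activation is the enthalpy of the transition state minus that of the reactants, the heat taken up in reaching the saddle point at constant pressure. Its value here is a barrier of 18.2 kcal/mol at ωB97M-V/def2-TZVP//B3LYP-D3(BJ)/def2-SVP in the gas phase, in enthalpy, above the separated molecules. Beside it stands a second comparison: at B3LYP-D3(BJ)/def2-SVP in the gas phase, enthalpy in place of electronic energy moves the barrier, counted from the separated molecules, by 0.1 kcal/mol: the two values count as about the same.

Free energy is the next stop, where the calculation has a barrier of 31.2 kcal/mol at ωB97M-V/def2-TZVP//B3LYP-D3(BJ)/def2-SVP in the gas phase, in free energy (harmonic, 1 atm), above the separated molecules. At B3LYP-D3(BJ)/def2-SVP in the gas phase, free energy (harmonic, 1 atm) in place of electronic energy raises the barrier, counted from the separated molecules, by 12.9 kcal/mol. The treatment of the low modes comes next, and it gives a barrier of 31.2 kcal/mol at ωB97M-V/def2-TZVP//B3LYP-D3(BJ)/def2-SVP in the gas phase, in free energy (low modes after Grimme, 1 atm), above the separated molecules. The standard state is the last choice in this series, and here we find a barrier of 29.3 kcal/mol at ωB97M-V/def2-TZVP//B3LYP-D3(BJ)/def2-SVP in the gas phase, in free energy (harmonic, 1 M), above the separated molecules. With both choices made, the step has a barrier of 29.3 kcal/mol at ωB97M-V/def2-TZVP//B3LYP-D3(BJ)/def2-SVP in the gas phase, in free energy (low modes after Grimme, 1 M), above the separated molecules.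

From where is the barrier counted? The two partners also form a complex, and that complex is a second starting point. Counted from the complex of the two partners the barrier in electronic energy at B3LYP-D3(BJ)/def2-SVP in the gas phase is 6.1 kcal/mol higher than counted from the separated molecules. Keep basis-set superposition in mind: with a double-zeta basis, partners that sit close use each other's basis functions, so the complex and the saddle point both come out a few kcal/mol too low relative to the separated molecules. From this complex the step has a barrier of 22.6 kcal/mol at ωB97M-V/def2-TZVP//B3LYP-D3(BJ)/def2-SVP in the gas phase, in electronic energy, above the complex of the two partners. The same starting point in free energy gives a barrier of 26.1 kcal/mol at ωB97M-V/def2-TZVP//B3LYP-D3(BJ)/def2-SVP in the gas phase, in free energy (harmonic, 1 atm), above the complex of the two partners.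

Where does the step lead?

The step has a -41.5 kcal/mol reaction energy at ωB97M-V/def2-TZVP//B3LYP-D3(BJ)/def2-SVP in the gas phase, in electronic energy, between the minima at the two ends of the path.

The path has a -40.0 kcal/mol reaction energy at B3LYP-D3(BJ)/def2-SVP in the gas phase, in electronic energy, between the minima at the two ends of the path.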